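The groups at the reacting atoms can be read off the reaction as drawn, `C/[N+:8]([CH2-:6])=[CH:1]/[C:3](C)=O.c1cc([C:9]#[CH:5])ccn1>>C[N:8]1[CH2:6][CH:5]=[C:9](c2ccncc2)[C@@H:1]1[C:3](C)=O`. As drawn, from left to right, this step is a 1,3-dipolar cycloaddition of an azomethine ylide to an alkyne.

The ylide is the first molecule on the left. Its chain starts at the methylene end C6, which bears two hydrogens and the formal negative charge. Next stands N8, which bears a methyl group and the formal positive charge, and N8 is joined by a double bond to C1. C1 bears one hydrogen and an acetyl group, whose carbonyl carbon is C3. The alkyne is the second molecule on the left: a pyridine ring whose carbon opposite the ring nitrogen is bonded to C9. C9 is joined by a triple bond to the terminal carbon C5, which bears one hydrogen.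

Two bonds form, and none breaks as drawn. C1-C9 forms between the acetyl-bearing carbon of the ylide and the pyridine-bearing carbon of the alkyne. C6-C5 forms between the methylene end and the hydrogen-bearing carbon of the alkyne. The product is one neutral molecule, with no formal charges, built on a five-membered ring of one nitrogen and four carbons. In that ring, C9-C5 is a double bond, and N8-C1 has dropped to a single bond. C1 has four different neighbours in the product, namely hydrogen, the acetyl group, N8 and C9, and it is drawn with one defined configuration.

One set of geometries, optimised at B3LYP-D3(BJ)/def2-SVP, serves both levels; the comparison is of electronic energies in the gas phase; by reaction energy is meant the difference between the separate, relaxed molecules of the two sides. At B3LYP/def2-SVP this step's reaction energy is -60.6 kcal/mol; at B3LYP-D3(BJ)/def2-SVP it is -70.2 kcal/mol; the shift is -9.6 kcal/mol. For this class (482 counted steps), the shift has its median at -7.4 kcal/mol; -9.2 kcal/mol to -6.0 kcal/mol holds eight of ten; this step, one of those counted, lies under that span. Given a further step of the class, the reaction energy at B3LYP-D3(BJ)/def2-SVP is estimated as the one at B3LYP/def2-SVP less 7.4 kcal/mol, with a margin of 1.8 kcal/mol, that span's farthest reach from its median; the margin is on the shift between the two levels alone, not on how accurate either level is. For this step the rule yields -60.6 kcal/mol less 7.4 kcal/mol, that is -68.0 kcal/mol, where B3LYP-D3(BJ)/def2-SVP gives -70.2 kcal/mol; the difference, 2.2 kcal/mol, is outside the margin.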